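In `C/[CH:8]=[CH:3]/[CH-:5][N+:9]#[C:2]c1cc(F)cc(F)c1>>C[C@H:8]1[CH:3]=[CH:5][N:9]=[C:2]1c1cc(F)cc(F)c1`, a methyl group sits on C8 and a phenyl ring with two fluorines sits on C2, so the two ends of the chain both carry a substituent. Walk along that chain on the left: C8 is doubly bonded to C3, C3 is joined to C5, C5 carries the formal negative charge and one hydrogen, and N9 carries the formal positive charge and is triply bonded to C2. On the right, C2-C8 is a new bond, and the ring as drawn has five atoms, four carbons and one nitrogen. C3-C8 drops to a single bond, C2-N9 drops to a double bond, and C5-C3 rises to a double bond. The methyl group stays on C8, which now also holds the ring bond to C2.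

The step drawn here, read from left to right, is a 1,5-electrocyclisation of a C-vinyl nitrile ylide.

As someone planning a synthesis, I have two plain questions. How high is the climb to the saddle point, and how much energy separates reactant and product? A third follows for anyone reading a paper: how far do those numbers differ from level to level?

The setting, unless another is named: electronic energy, B3LYP-D3(BJ)/def2-SVP, the gas phase, with a barrier measured from the reactant at its lowest located minimum. The saddle point and the minima on both sides were optimised at B3LYP-D3(BJ)/def2-SVP, and every other level here is a single point on those geometries.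

The step has to pass a 12.0 kcal/mol barrier at B3LYP-D3(BJ)/def2-SVP in the gas phase, in electronic energy, above the reactant at its lowest located minimum. From reactant to product, the calculation reports a reaction energy of -40.0 kcal/mol at B3LYP-D3(BJ)/def2-SVP in the gas phase, in electronic energy, between the reactant and the product, each at its lowest located minimum.

Start with the two levels that keep the functional of the optimisation and swap the basis set. The first of them yields a 10.6 kcal/mol barrier at B3LYP-D3(BJ)/6-31G(d)//B3LYP-D3(BJ)/def2-SVP in the gas phase, in electronic energy, above the reactant at its lowest located minimum. For the whole step, it has a reaction energy of -42.3 kcal/mol at B3LYP-D3(BJ)/6-31G(d)//B3LYP-D3(BJ)/def2-SVP in the gas phase, in electronic energy, between the reactant and the product, each at its lowest located minimum. Put against the starting level, going from B3LYP-D3(BJ)/def2-SVP to B3LYP-D3(BJ)/6-31G(d)//B3LYP-D3(BJ)/def2-SVP, in electronic energy in the gas phase, lowers the barrier, counted from the reactant at its lowest located minimum, by 1.4 kcal/mol.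

The second basis set brings an 11.5 kcal/mol barrier at B3LYP-D3(BJ)/def2-TZVP//B3LYP-D3(BJ)/def2-SVP in the gas phase, in electronic energy, above the reactant at its lowest located minimum. Its figure for the whole step is a reaction energy of -38.6 kcal/mol at B3LYP-D3(BJ)/def2-TZVP//B3LYP-D3(BJ)/def2-SVP in the gas phase, in electronic energy, between the reactant and the product, each at its lowest located minimum. Here, going from B3LYP-D3(BJ)/def2-SVP to B3LYP-D3(BJ)/def2-TZVP//B3LYP-D3(BJ)/def2-SVP, in electronic energy in the gas phase, moves the barrier, counted from the reactant at its lowest located minimum, by 0.5 kcal/mol: the two values count as about the same.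

How high does the saddle point stand with a different functional? The next level has an 11.3 kcal/mol barrier at PBE0-D3(BJ)/def2-SVP//B3LYP-D3(BJ)/def2-SVP in the gas phase, in electronic energy, above the reactant at its lowest located minimum. The same single points give a reaction energy of -46.1 kcal/mol at PBE0-D3(BJ)/def2-SVP//B3LYP-D3(BJ)/def2-SVP in the gas phase, in electronic energy, between the reactant and the product, each at its lowest located minimum. On this pair, going from B3LYP-D3(BJ)/def2-SVP to PBE0-D3(BJ)/def2-SVP//B3LYP-D3(BJ)/def2-SVP, in electronic energy in the gas phase, moves the barrier, counted from the reactant at its lowest located minimum, by 0.7 kcal/mol: the two values count as about the same.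

The remaining level changes both functional and basis set. It returns a 10.5 kcal/mol barrier at ωB97X-D/6-311+G(d,p)//B3LYP-D3(BJ)/def2-SVP in the gas phase, in electronic energy, above the reactant at its lowest located minimum. For reactant against product, it has a reaction energy of -48.0 kcal/mol at ωB97X-D/6-311+G(d,p)//B3LYP-D3(BJ)/def2-SVP in the gas phase, in electronic energy, between the reactant and the product, each at its lowest located minimum. Finally, going from B3LYP-D3(BJ)/def2-SVP to ωB97X-D/6-311+G(d,p)//B3LYP-D3(BJ)/def2-SVP, in electronic energy in the gas phase, lowers the barrier, counted from the reactant at its lowest located minimum, by 1.5 kcal/mol.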